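A: We begin at the reactant end of the path, with every bond as drawn. The step as drawn is `CC(=O)OC[C:5](=[CH2:2])[CH2:7][B-:9](F)(F)[N+:6](C)=[CH2:8]>>CC(=O)OC[C:5]([CH2:2][CH2:8][N:6](C)[B:9](F)F)=[CH2:7]`.

B: What is bonded to what at that end?

A: Boron B9 holds two fluorines, C7 and N6. N6 carries a methyl group and a double bond to C8. C7 is joined to C5, and C5 bears the double bond to C2 and the arm with the ester group.

B: And on the other side of the arrow?

A: There C2 is bonded to C8, and N6 keeps its methyl group and its bond to B9. Boron has lost C7 and keeps both fluorines. C7 is now a methylene end, double-bonded to C5, and the arm with the ester group stays on C5.

B: Which bonds change, then?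

A: C2-C8 forms and C7-B9 breaks. C5-C7 rises to a double bond, C2-C5 drops to a single bond, and N6-C8 drops to a single bond as well. The atoms C2, C5, C7, B9, N6 and C8 make up a ring of six.

A: As drawn, from left to right, this step is a transfer of the allyl group from boron to the imine carbon within the adduct of an allylborane with an imine, over a ring of six, giving an aminoborane.

B: How do we count along the path?

A: The setting, unless another is named: electronic energy, B3LYP-D3(BJ)/def2-SVP, the gas phase, with a barrier measured from the minimum at the reactant end of the path. Also, bond orders are Wiberg bond orders in the IAO basis.

B: What do C2-C8 and C7-B9 look like on the climb?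

A: 26% of the way along the stretch of the path in which the bonds change, the electronic energy at B3LYP-D3(BJ)/def2-SVP in the gas phase lies 4.8 kcal/mol above the minimum at the reactant end of the path; C2-C8 measures 2.27 Å (bond order 0.26), C7-B9 measures 1.71 Å (0.74).

B: Where does the transition state lie?

A: 42% of the stretch of the path in which the bonds change lies before the transition state. At the transition state the two forming and breaking bonds stand, on average, at 38% of their change in bond order; under 40% counts as early and over 60% as late, so it is early; the per cent of the stretch measures something else, the place on the way. The calculation has the six ring atoms in a chair at that saddle point.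

B: How high is that saddle point?

A: The calculation gives a barrier that comes to 6.4 kcal/mol in electronic energy above the minimum at the reactant end of the path at B3LYP-D3(BJ)/def2-SVP in the gas phase. Beside it stands a barrier that comes to 9.4 kcal/mol in electronic energy above the minimum at the reactant end of the path at ωB97M-V/def2-TZVP//B3LYP-D3(BJ)/def2-SVP in the gas phase. The path runs in one stage.

B: What do C2-C8 and C7-B9 look like on the far side of the saddle point?

A: 98% of the way along the stretch of the path in which the bonds change, the electronic energy at B3LYP-D3(BJ)/def2-SVP in the gas phase lies 13.9 kcal/mol below the minimum at the reactant end of the path; C2-C8 measures 1.56 Å (bond order 0.96), C7-B9 measures 2.50 Å (0.08). At 98% of that stretch the path is not yet at its end: the energy there lies 5.7 kcal/mol above the minimum at the product end of the path. The step has a reaction energy that comes to -19.6 kcal/mol in electronic energy between the minima at the two ends of the path at B3LYP-D3(BJ)/def2-SVP in the gas phase.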